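`[H]/[O+:9]=[C-:2]/[CH:8](C)/[C:3](N)=C\N`

Bonds to make and break, C2-C3 and C3-C8, and the reaction they belong to: `[H]/[O+:9]=[C-:2]/[CH:8](C)/[C:3](N)=C\N>>C/[CH:8]=[C:2]([OH:9])\[C:3](N)=C/N`. Sorted by what happens to the bonds, this step stands with steps that start from one molecule, from a public data set, recomputed at one level, in which likewise a carbon-carbon bond forms, a carbon-carbon bond breaks, a carbon-carbon single bond becomes a double bond and a carbon-oxygen double bond becomes a single bond. For the class it counts which bonds change and which of them share an atom, nothing else in the molecule; no member has more than 10 non-hydrogen atoms.

The reactant is one open-chain molecule, neutral overall, with two formal charges in its drawing: a positive charge on O9 and a negative charge on C2, the two atoms joined by a double bond. O9 carries a hydrogen. C2 has two neighbours, O9 and C8. C8 is a saturated carbon bearing a hydrogen, a methyl group, C2 and C3. C3 is an alkene carbon: it bears an amino group and a double bond to a carbon with a second amino group. The reacting atoms C2, C3, C8 and O9 are four of the eight non-hydrogen atoms.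

C2-C3 forms and C3-C8 breaks, so C3 trades C8 for C2 as its partner. C2-O9 drops to a single bond, and C2-C8 rises to a double bond. At the saddle point C2, C3 and C8 form a three-membered ring, with O9 outside it. The product carries no formal charges: C2 now bears a hydroxyl group through O9, and its two carbon-carbon double bonds are joined through C2-C3.

B3LYP-D3(BJ)/def2-SVP, gas phase, for energies, geometries and harmonic frequencies alike; in this class one molecule passes through the saddle point, and both barriers count from the minimum at the reactant end of the path. To the electronic barrier is added the change in zero-point energy, the energy that a molecule's vibrations keep even at absolute zero. This step's barrier: 16.0 kcal/mol in electronic energy, 14.4 kcal/mol with zero-point energy; the correction is -1.6 kcal/mol. 46 steps counted for the class: a median correction of -1.1 kcal/mol, four in five between -1.9 kcal/mol and -0.7 kcal/mol; this step's correction lies inside that range. For a further step of the class: its electronic barrier less 1.1 kcal/mol, margin 0.8 kcal/mol: enough in at least four of five counted steps. 16.0 kcal/mol less 1.1 kcal/mol leaves 14.9 kcal/mol; computed: 14.4 kcal/mol; the gap, 0.5 kcal/mol, lies inside the margin.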